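`Fc1c(F)c(F)c([C:4]([C:6]2=[C:8]([CH3:7])CCC2)=[O:2])c(F)c1F>>Fc1c(F)c(F)c(/[C:4](=[C:6]2\CCC[C:8]2=[CH2:7])[OH:2])c(F)c1F`

`N#Cc1ccc([C:4]([C:6]2=[C:8]([CH3:7])CCC2)=[O:2])cc1>>N#Cc1ccc(/[C:4](=[C:6]2\CCC[C:8]2=[CH2:7])[OH:2])cc1`

As drawn, from left to right, either reaction is a [1,5] sigmatropic shift of hydrogen from a methyl group, cis to the carbonyl group, to the oxygen of an enone or enal, giving a dienol.

The one change between the two structures is the ring on the carbonyl carbon C4: the pentafluorophenyl member carries a benzene ring with fluorine on all five free positions, and the 4-cyanophenyl member carries a benzene ring with a cyano group opposite the point of attachment. Everything else on the page is the same. Each starting material is a ketone built on a five-membered carbocycle. That ring holds the C8-C6 double bond, with the acyl carbon C4 on C6 and the methyl carbon C7 on C8. Carbonyl oxygen O2 sits on C4.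

In both reactions the H7-C7 bond breaks and the H7-O2 bond forms in the same step. The rest of the skeleton reorganises with it: C7-C8 rises to a double bond, C6-C4 rises to a double bond, C8-C6 drops to a single bond and C4-O2 drops to a single bond.

The changed group sits directly on C4. That atom keeps its three neighbours, and neither bond drawn as forming or breaking touches it. It is one bond from O2 and three bonds from C7.

Each product is a dienol: C4 now bears a hydroxyl group and the aryl ring, and is double-bonded to the ring carbon C6, while C8 carries a terminal methylene group, C7. The five-membered ring stays intact.

One set of geometries, from B3LYP-D3(BJ)/def2-SVP, serves both kinds of energy, and the harmonic frequencies come from there too; the numbers compared are barriers at B3LYP-D3(BJ)/def2-SVP in the gas phase; the two barriers have one kind of zero: the reactant at its lowest located minimum; no lower barrier is named where the two lie within 1.0 kcal/mol; 298.15 K and 1 atm, ideal gas, are the conditions of the free energies.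

For the pentafluorophenyl member the barrier in electronic energy is 28.1 kcal/mol, for the 4-cyanophenyl member it is 26.8 kcal/mol, a gap of 1.3 kcal/mol with the 4-cyanophenyl member as the lower.

The pentafluorophenyl member's barrier stands at 26.9 kcal/mol and the 4-cyanophenyl member's at 25.2 kcal/mol in free energy: the two lie 1.7 kcal/mol apart, and the 4-cyanophenyl member has the lower barrier.

From electronic energy to free energy the pentafluorophenyl member's barrier moves by -1.2 kcal/mol and the 4-cyanophenyl member's by -1.6 kcal/mol; the 4-cyanophenyl member's barrier less the pentafluorophenyl member's makes a gap of -1.3 kcal/mol before the change and of -1.7 kcal/mol after, a move of 0.4 kcal/mol.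

Across 75 counted pairs of 67 reactions in this class, barriers move by 1.5 kcal/mol in the median, gaps by 0.3 kcal/mol, each taken without its sign; in eight of ten pairs the gap moves by 0.6 kcal/mol at most; where the gap is called in electronic energy, in 28 pairs, the order holds in free energy in 22, turns in none and is too close to call in 6; the count holds this pair too.

Should a further pair of this class come up, the gap in free energy is usually found within 0.6 kcal/mol of the gap in electronic energy; a barrier by itself moves by 1.5 kcal/mol in the median, at least twice as far as a gap (0.3 kcal/mol); what is counted is how the change of the kind of energy carries through a pair, not the error of the harmonic treatment.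

The gap of this pair moves by 0.4 kcal/mol, which lies within the 0.6 kcal/mol of eight in ten; the order of the two holds, with the 4-cyanophenyl member the lower in electronic energy as in free energy.

How often such an estimate holds was counted on some computed cases of the class; for further cases it may hold less often.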